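Start with what the forecaster could see, and what it could see nothing of. It had the two drawn molecules, the product, the list of bonds that change, and the name of the method and the medium. It had no energy, no distance and no bond order from any calculation. You are in the same position for a moment, so look at the structures with me.

Here is the reaction with its labels: `Cl[C:5]1=[CH:8][CH:4]=[CH:6]C1.O=C1C=CC(=O)[CH:3]=[C:7]1F>>O=C1C=CC(=O)[C@@H:3]2[C@H:6]3C[C@:5](Cl)([CH:8]=[CH:4]3)[C@:7]12F`. To fix the names, partner A is `Cl[C:5]1=[CH:8][CH:4]=[CH:6]C1`, which bears C4, C5, C6 and C8, and partner B is `O=C1C=CC(=O)[C:7](F)=[CH:3]1`, which bears C3 and C7. Partner A is a five-membered ring of carbon atoms with two double bonds and one methylene group, and the chlorine atom stands on C5. Partner B is a six-membered ring with two carbonyl groups, and the fluorine atom stands on C7. Which bonds are new? C5-C7 forms and C6-C3 forms. C8-C4 rises to a double bond. C5-C8 drops to a single bond, C4-C6 drops to a single bond, and C7-C3 drops to a single bond. The reacting atoms make a ring of six atoms at the transition state, and its shape is endo.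

What did the forecaster make of this? The forecaster reasoned that C5-C7 joins two carbons that each carry a halogen, so that this bond should be the longer of the two at the transition state. It expected C6-C3, between two carbons that each carry a hydrogen, to be the more complete one there. On the barrier, the forecaster thought that the electronic cost should be small for this pair of rings. It reasoned that bringing two molecules together would add much in free energy, and that the chlorine atom would add a further penalty. The forecaster pictured the forming bonds as roughly midway at the saddle point, so it expected a central transition state.

Now the calculation, one thing at a time. How does the path run? In the calculation, the path runs in one stage, and the saddle point has a single imaginary frequency of 493i cm-1. Take the bond between the two halogen-bearing carbons: the optimised structure has C5-C7 at 2.30 Å at the transition state. The forecast of 2.45 Å for C5-C7 came out 0.15 Å too long, which counts as a hit. And the other new bond? The same structure shows C6-C3 at 2.04 Å. For this second distance, the forecast of 2.15 Å for C6-C3 came out 0.11 Å too long, which counts as a hit.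

How far have the bonds come? A convention is needed here: charges are IAO charges and bond orders are Wiberg bond orders in the IAO basis, at B3LYP-D3(BJ)/def2-SVP. By that measure C5-C7 has covered 32% of the way to its product bond order at the transition state, and C6-C3 has covered 50% of the way to its product bond order. Over both bonds, the two forming bonds have made 41% of their change in bond order on average. The analysis also yields a synchronicity of 0.79 at the transition state. On the place of the saddle point along the path, the blind forecast that the transition state would be central holds: this is a central transition state.

Does charge move between the two molecules? Yes: partner A has given up 0.20 e of charge at the transition state, and partner B has taken up 0.20 e of charge at the transition state.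

That leaves the height of the barrier, and you need one more convention: energies are given in free energy (low modes after Grimme, 1 atm) at ωB97M-V/def2-TZVP//B3LYP-D3(BJ)/def2-SVP in the gas phase, unless something else is named, and a barrier is counted from the separated molecules. What does it cost to bend the two molecules into shape? In the decomposition, the 21.4 kcal/mol of electronic energy to distort partner A, the 12.7 kcal/mol of electronic energy to distort partner B and the electronic interaction energy of -28.3 kcal/mol between them add up to the barrier of 5.8 kcal/mol in electronic energy above the separated molecules at B3LYP-D3(BJ)/def2-SVP in the gas phase. Between the two partners, the electronic distortion energy of partner A at B3LYP-D3(BJ)/def2-SVP in the gas phase, 21.4 kcal/mol, is larger than that of partner B, 12.7 kcal/mol. The free energy is the quantity that was asked for, and the calculated structures yield a barrier in free energy (low modes after Grimme, 1 atm) above the separated molecules at ωB97M-V/def2-TZVP//B3LYP-D3(BJ)/def2-SVP in the gas phase that comes to 27.2 kcal/mol. Set against that number, the blind forecast of 18.0 kcal/mol for the barrier in free energy (low modes after Grimme, 1 atm) above the separated molecules at ωB97M-V/def2-TZVP//B3LYP-D3(BJ)/def2-SVP in the gas phase came out 9.2 kcal/mol too low.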